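`CC(C)/[CH:6]=[S+:5]/[O-:1].C[C:8](C(F)(F)F)=[CH2:2]>>CC(C)[C@@H:6]1[S:5][O:1][CH2:2][C@@:8]1(C)C(F)(F)F`

`CC(C)/[CH:6]=[S+:5]/[O-:1].C[C:8](C1CC1)=[CH2:2]>>CC(C)[C@@H:6]1[S:5][O:1][CH2:2][C@@:8]1(C)C1CC1`

Taken from left to right as drawn, the one reaction is a 1,3-dipolar cycloaddition of a sulfine (a thiocarbonyl oxide) to an alkene and so is the other.

One swap separates the two drawings: the group on C8 is trifluoromethyl in the trifluoromethyl member and cyclopropyl in the cyclopropyl member. Left-hand side of each: two molecules. One is the sulfine, a chain of C6, S5 and O1. C6 carries an isopropyl group and a hydrogen and is double-bonded to S5; S5 has the formal plus charge; O1, single-bonded to S5, has the formal minus charge. The other is the alkene: a methylene end, C2, double-bonded to C8, which bears a methyl group and the varied group. Right-hand side of each: one molecule with a ring of five atoms, running C6, S5, O1, C2, C8 and back to C6, and with no formal charges. The right-hand side has two new bonds, C6-C8 and O1-C2. C6-S5 drops to a single bond, and C8-C2 drops to a single bond. The varied group sits directly on C8, an atom whose bonds change: on the left it is attached to a carbon of the alkene double bond, on the right to a ring carbon bonded to both C6 and C2.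

The four numbers rest on the structures optimised at B3LYP-D3(BJ)/def2-SVP, on which the harmonic frequencies are computed at the same level; a reaction energy is, for both members, the difference between the separate, relaxed molecules of the two sides, left-hand side subtracted from right-hand side; the four reaction energies are computed at B3LYP-D3(BJ)/def2-SVP for the gas phase; a difference of 1.0 kcal/mol or less is too close to call; above that, the lower reaction energy is the more negative or less positive one; in the free energies the temperature is 298.15 K and each molecule is an ideal gas at 1 atm; a product that is one molecule has less free motion than the two reactants had, and only the free energy counts that loss of entropy.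

The trifluoromethyl member's reaction energy in electronic energy amounts to -41.8 kcal/mol, the cyclopropyl member's to -40.1 kcal/mol; the difference comes to 1.7 kcal/mol, and the lower value belongs to the trifluoromethyl member.

In free energy the reaction energy of the trifluoromethyl member is -22.0 kcal/mol and that of the cyclopropyl member -20.2 kcal/mol, so that the trifluoromethyl member lies 1.8 kcal/mol lower.

Run the cyclopropyl member's reaction forwards and the trifluoromethyl member's backwards, on paper: the energy of that exchange is the cyclopropyl member's reaction energy less the trifluoromethyl member's.

From electronic energy to free energy, +19.8 kcal/mol is the shift of the trifluoromethyl member's reaction energy and +19.9 kcal/mol that of the cyclopropyl member's; the difference was +1.7 kcal/mol and becomes +1.8 kcal/mol: a change of 0.1 kcal/mol.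

For this class the count runs over 480 pairs, which draw on 376 reactions: a pair's difference changes by a median of 0.5 kcal/mol, against 18.6 kcal/mol for a reaction energy alone, both as sizes; in eight pairs out of ten the change is 1.0 kcal/mol or less; a lower member can be named in electronic energy in 374 pairs: in free energy the same member is lower in 337, the other in none, and the call is too close in 37; this pair is part of that count.

Given a further pair from this class, the difference in electronic energy is kept as the estimate in free energy, with 1.0 kcal/mol either way covering eight cases out of ten; the lower member stays the lower in 337 of 374 pairs that can be ranked; the 0.5 kcal/mol of a difference compares with 18.6 kcal/mol for a reaction energy on its own: at least double; the counts compare one setting with the other and give no verdict on the harmonic treatment.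

In this pair the difference changes by 0.1 kcal/mol, within the rule's 1.0 kcal/mol; and the trifluoromethyl member keeps the lower reaction energy from electronic energy to free energy.

How often such an estimate holds was counted on some computed cases of the class; for further cases it may hold less often.

The def2-SVP basis is too small for the bonds of oxidised sulfur. The electronic reaction energies are better taken from ωB97M-V/def2-TZVP, which on the same geometries gives -32.3 kcal/mol for the trifluoromethyl member and -32.1 kcal/mol for the cyclopropyl member. By those values the two reaction energies are too close to rank. In free energy, by the same corrections as above, they become -12.5 kcal/mol for the trifluoromethyl member and -12.2 kcal/mol for the cyclopropyl member, so there the two reaction energies are too close to rank.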